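`C[O:1][C:6](C)(C)[CH2:5][NH2:7]`

The ring of atoms in which the bonds change holds four atoms at the saddle point, O1, C6, N7 and C5, and it belongs to the step `C[O:1][C:6](C)(C)[CH2:5][NH2:7]>>C[O:1][CH2:5][C:6](C)(C)[NH2:7]`. A class here gathers steps in which the same bonds change; in this step a carbon-nitrogen bond forms, a carbon-oxygen bond forms, a carbon-nitrogen bond breaks and a carbon-oxygen bond breaks; its fellow members are steps that start from one molecule, from two public data sets, recomputed here. The sorting looks at the changing bonds and at which of them share an atom, at nothing beyond in the molecule; the members hold up to 9 non-hydrogen atoms. The reactant is an open-chain, neutral molecule that is at once an amine and a methyl ether, and its two functional groups stand on neighbouring carbons. C6 is a quaternary carbon: it carries two methyl groups, the methoxy oxygen O1 and the methylene carbon C5. C5 carries two hydrogens and the amino nitrogen N7, which has two hydrogens of its own. O1 is an ether oxygen, bonded to C6 and to a methyl group. All bonds in the molecule are single bonds, and every atom is formally uncharged. Two bonds break: C6-O1 breaks, which takes the methoxy oxygen off the quaternary carbon, and C5-N7 breaks, which takes the amino nitrogen off the methylene carbon. Two bonds form, each between a heteroatom and the carbon that held the other heteroatom in the reactant, and the two groups exchange their positions on the pair of carbons. The product is an isomer of the reactant. Its new bond C6-N7 gives the quaternary carbon an amino group beside its two methyl groups, and its new bond C5-O1 gives the methylene carbon a methoxy group beside its two hydrogens. Both barriers count from the minimum at the reactant end of the path, at B3LYP-D3(BJ)/def2-SVP, with geometries and harmonic frequencies of that level, as an ideal gas at 298.15 K and 1 atm; in this class one molecule passes through the saddle point. Three terms lead from the electronic barrier to the free energy of activation: zero-point energy, thermal enthalpy, and minus the temperature times the entropy, each as a change. A correction of -4.9 kcal/mol leads from this step's barrier of 81.5 kcal/mol in electronic energy to 76.6 kcal/mol in free energy. Taken alone the entropy term amounts to -0.9 kcal/mol; with one molecule, translation is kept and rotation nearly so, and what changes is vibration. 104 steps of the class are counted: their median correction is -4.1 kcal/mol, and four of five run from -5.5 kcal/mol to -2.4 kcal/mol; this step's correction lies inside that range. A margin of 1.7 kcal/mol around the electronic barrier less 4.1 kcal/mol took in at least four in five of these steps: keep it for a further step. What the median correction gives here, 77.4 kcal/mol, misses the computed 76.6 kcal/mol by 0.8 kcal/mol: inside the margin.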